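`C[N:6]1[C:4](=[O:9])[C:2](=O)[C:8](Cl)=[C:3]1CC#N`

Start with the five-membered ring as drawn, and read round it with me. N6 carries a methyl group and sits next to C4, a carbonyl carbon bearing O9. C2, the neighbour of C4, is a second carbonyl carbon. C8 bears the chlorine, and C3 bears a methylene that ends in a cyano group. Here is the step: `C[N:6]1[C:4](=[O:9])[C:2](=O)[C:8](Cl)=[C:3]1CC#N>>C/[N:6]=[C:3](\CC#N)[C:8](Cl)=[C:2]=O.[C-:4]#[O+:9]`. The step drawn here, read from left to right, is a loss of carbon monoxide from a pyrrole-2,3-dione to an imidoylketene.

What must change? You can read that off the drawing. N6-C4 and C4-C2 break, so C4 leaves with O9 as carbon monoxide. In the remaining chain, N6-C3 rises to a double bond, C8-C3 drops to a single bond, and C2-C8 rises to a double bond; in the departing carbon monoxide, C4-O9 rises to a triple bond.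

Now think as a forecaster did, with the structures alone. The forecaster reasoned that C4-C2 would be the weak link because it would join two carbonyl carbons and C2 could slide into a ketene. The forecaster thought of N6-C4 as an amide bond that would resist stretching until the nitrogen could put its lone pair into the new imine bond. It reasoned that C4-C2 should stretch first and that N6 should release C4 only once the ketene side had formed. The forecaster pictured the motion beyond the transition state as a distinct second phase, so it concluded that the path would run in two stages. The forecaster judged that the transition state would be central because bond breaking would dominate the step. The forecaster thought that this loss of carbon monoxide would be accessible on heating but not facile.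

Now let us walk the path. From here on, unless the sentence names something else, read every energy as electronic energy at B3LYP-D3(BJ)/def2-SVP in the gas phase and every barrier as measured from the minimum at the reactant end of the path. Bond orders are Wiberg bond orders in the IAO basis.

Watch the two bonds at C4, N6-C4 and C4-C2: 2% into the stretch of the path in which the bonds change, the electronic energy at B3LYP-D3(BJ)/def2-SVP in the gas phase stands at 8.9 kcal/mol above the minimum at the reactant end of the path; N6-C4 is 1.42 Å long (bond order 1.07), C4-C2 is 1.71 Å long (0.78).

Where does the transition state lie? The transition state lies at 63% of the stretch of the path in which the bonds change. The blind forecast that the transition state would be central does not hold: at the transition state the two breaking bonds stand, on average, at 78% of their change in bond order; under 40% counts as early and over 60% as late, so it is late; the per cent of the stretch measures something else, the place on the way.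

And the sequence of the two bonds? The blind forecast that C4-C2 would change before N6-C4 along the path has the half-change points leaning against it: they put N6-C4 ahead, though not by enough on every measure for a firm call. N6-C4 reaches half of its change at 36% of the stretch of the path in which the bonds change; C4-C2 reaches half of its change at 43% of that stretch.

How high is the climb? The calculation finds a 46.9 kcal/mol barrier above the minimum at the reactant end of the path, in electronic energy at ωB97M-V/def2-TZVP//B3LYP-D3(BJ)/def2-SVP in the gas phase. Beside it stands a 49.2 kcal/mol barrier above the minimum at the reactant end of the path, in electronic energy at B3LYP-D3(BJ)/def2-SVP in the gas phase. The blind forecast of 31.0 kcal/mol for the barrier in electronic energy above the minimum at the reactant end of the path at B3LYP-D3(BJ)/def2-SVP in the gas phase was 18.2 kcal/mol too low.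

As for the profile, the blind forecast that the path would run in two stages does not hold: the path has a single stage.

Now return to C4 and its bonds N6-C4 and C4-C2: 98% into the stretch of the path in which the bonds change, the electronic energy at B3LYP-D3(BJ)/def2-SVP in the gas phase stands at 46.1 kcal/mol above the minimum at the reactant end of the path; N6-C4 is 2.52 Å long (bond order 0.10), C4-C2 is 2.77 Å long (0.04). The path goes on beyond the point at 98% of that stretch: the energy there is still 5.0 kcal/mol above the minimum at the product end of the path. The calculation gives a reaction energy that comes to 41.1 kcal/mol between the minima at the two ends of the path, in electronic energy at B3LYP-D3(BJ)/def2-SVP in the gas phase. B3LYP-D3(BJ)/def2-SVP puts this step's reaction energy too high: on the same geometries ωB97M-V/def2-TZVP gives +33.0 kcal/mol.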